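`C=C(C)[CH:1]([O:3][CH3:8])[O:7]C`

Two methoxy groups sit on C1 of the dimethyl acetal `C=C(C)[CH:1]([O:3][CH3:8])[O:7]C`. C1 also carries one hydrogen and an isopropenyl group, that is, an alkene carbon bearing a methyl group and a terminal methylene. The two oxygens on C1 are O3 and O7; O3 holds the methyl carbon C8, and O7 holds the second methyl carbon, which has no label. The products as drawn are `C=C(C)[CH:1]=[O:3]` and `C[O:7][CH3:8]`. Nothing else stands on either side of the arrow: no acid, no base, no catalyst, and no formal charge on any atom. Steps of two public data sets, computed anew, with the same pattern of forming, breaking and order-changing bonds between the same elements make up its class.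

One molecule goes in and two come out. The methyl carbon C8 changes oxygens: C8-O3 breaks and C8-O7 forms. O3 and O7 are both joined to C1, so the two oxygens that trade C8 are neighbours on one carbon. In the same step O7-C1 breaks, and C1-O3 rises to a double bond. What is new in the products is a carbonyl group at C1, which now bears O3, its hydrogen and the isopropenyl group, and an ether oxygen O7 that bears two methyl carbons, C8 and the unlabelled one. The carbon-carbon double bond of the isopropenyl group is drawn the same on both sides, and in the aldehyde it stands right next to the new carbonyl. Two bonds break here and one forms, and C1 and O3 stay joined. At the saddle point, the reacting atoms C1, O3, C8 and O7 form a ring of four atoms.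

Electronic energies in the gas phase, barriers from the minimum at the reactant end of the path; both levels on geometries from B3LYP-D3(BJ)/def2-SVP. -0.7 kcal/mol: by so much this step's barrier moves from B3LYP/def2-SVP, 74.5 kcal/mol, to B3LYP-D3(BJ)/def2-SVP, 73.8 kcal/mol. In its class, 112 steps computed alike, the same change comes to -0.7 kcal/mol in the median and to between -1.5 kcal/mol and -0.1 kcal/mol in eight of ten: this step lies inside that span. For a next step of this class computed alike: add the class's median to the barrier at B3LYP/def2-SVP and allow for 0.8 kcal/mol: in eight of ten or more of these steps the sum lay that near the barrier at B3LYP-D3(BJ)/def2-SVP. For this step the sum is 73.8 kcal/mol and the barrier at B3LYP-D3(BJ)/def2-SVP 73.8 kcal/mol: 0.0 kcal/mol apart, within the allowance; taken as it is, the barrier at B3LYP/def2-SVP misses that at B3LYP-D3(BJ)/def2-SVP by 0.7 kcal/mol; this step is one of the 112 steps counted.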